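Two groups sit on or next to the reacting atoms of `CC(C)(C)[C:3]1=[CH:9][C@H:2](C)[S:5](=O)(=O)[CH2:4]1>>CC(C)(C)[C:3](/[CH:9]=[CH:2]\C)=[CH2:4].O=[S:5]=O`: a tert-butyl group on C3 and a methyl group on C2. The step drawn here, read from left to right, is a cheletropic loss of sulfur dioxide from a 3-sulfolene to a diene.

The reactant is a five-membered ring of C2, C9, C3, C4 and S5. S5 is a sulfonyl sulfur: it carries two doubly bonded oxygen atoms, and its two remaining bonds run to the ring carbons C2 and C4. These two carbons flank S5, and C9 and C3 complete the ring on the other side. C2 is a stereocentre, drawn with a defined configuration, and bears one hydrogen, the methyl group, S5 and C9. C4 is a methylene carbon between S5 and C3. C9 bears one hydrogen and is doubly bonded to C3, the ring carbon that carries the tert-butyl group, so C9-C3 is the one carbon-carbon double bond of the reactant.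

One molecule stands on the left of the arrow and two on the right. Both bonds from sulfur to carbon are lost: C2-S5 breaks and C4-S5 breaks. S5 departs with both of its oxygen atoms as sulfur dioxide, `O=S=O`. Along the carbon chain, C9-C3 drops to a single bond, C2-C9 rises to a double bond and C3-C4 rises to a double bond. Each of these three bonds already links the same two atoms in the reactant, and every carbon keeps its hydrogens. The diene `[CH2:4]=[C:3](/[CH:9]=[CH:2]\C)C(C)(C)C` has its two new double bonds joined through C9-C3. C4 is now a terminal methylene end, and C2, no longer a stereocentre, has its methyl group drawn cis to C3 across the new double bond. The tert-butyl group remains on C3.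

Counted from the reactant at its lowest located minimum; in this class one molecule passes through the saddle point; all at B3LYP-D3(BJ)/def2-SVP, geometries and harmonic frequencies too, as an ideal gas at 298.15 K and 1 atm. The Gibbs free energy of activation is the electronic barrier plus the changes in zero-point energy and thermal enthalpy, plus the entropy term, which is minus the temperature times the change in entropy. 24.4 kcal/mol in electronic energy, 21.6 kcal/mol in free energy: a correction of -2.8 kcal/mol. One molecule keeps its translation and nearly all its rotation: the entropy term alone comes to -1.1 kcal/mol. Over 488 counted reactions of the class: a median of -2.6 kcal/mol, -3.3 kcal/mol to -1.8 kcal/mol for four in five; here it lies inside that range. Among these reactions a correction of -2.6 kcal/mol brought the electronic barrier to the one in free energy, within a margin of 0.8 kcal/mol, in at least four cases in five. For this reaction the median correction gives 21.8 kcal/mol, the computed barrier 21.6 kcal/mol: a gap of 0.2 kcal/mol, inside the margin. On the same geometries the more reliable ωB97M-V/def2-TZVP gives this step an electronic barrier of 40.1 kcal/mol.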